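In `Clc1ccc([C@H:5]2[CH:2]=[CH:3][S:8]2)cc1>>Clc1ccc(/[CH:5]=[CH:2]/[CH:3]=[S:8])cc1`, S8-C5 breaks, C2-C5 rises to a double bond, S8-C3 rises to a double bond and C3-C2 drops to a single bond. No pair of atoms without a bond on the left has one on the right: every change is either the loss of S8-C5 or a change of bond order along the chain C5, C2, C3, S8. On the left, C5, C2, C3 and S8 form a four-membered ring, with the chlorophenyl group on C5 and one hydrogen each on C5, C2 and C3. On the right, the same four atoms form an open chain, with the chlorophenyl group on C5 at one end and S8 at the other, doubly bonded to C3. The step drawn here, read from left to right, is a four-electron ring opening of a 2H-thiete.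

The drawn structures trade one double bond and one ring bond for two double bonds, but the drawing carries no energies. How high does the saddle point between these structures stand above the ring? Where does the open chain lie relative to the ring? How far do the two answers differ from level to level?

The saddle point and the minima on both sides were optimised at B3LYP-D3(BJ)/def2-SVP in the gas phase. Every other level named below is a single point on those geometries. Barriers are counted from the reactant at its lowest located minimum; unless something else is named they are given in electronic energy, in the gas phase, at B3LYP-D3(BJ)/def2-SVP. Passage from the ring to the open chain requires a barrier of 14.4 kcal/mol in electronic energy above the reactant at its lowest located minimum at B3LYP-D3(BJ)/def2-SVP in the gas phase. The calculation assigns the step a reaction energy in electronic energy between the separate, relaxed molecules of the two sides at B3LYP-D3(BJ)/def2-SVP in the gas phase that comes to -14.6 kcal/mol.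

Three further levels take up the same two questions. On these structures the first of them gives the step a barrier of 20.7 kcal/mol in electronic energy above the reactant at its lowest located minimum at M06-2X/6-31G(d)//B3LYP-D3(BJ)/def2-SVP in the gas phase. It also carries a reaction energy in electronic energy between the separate, relaxed molecules of the two sides at M06-2X/6-31G(d)//B3LYP-D3(BJ)/def2-SVP in the gas phase that comes to -10.2 kcal/mol. Going from B3LYP-D3(BJ)/def2-SVP to M06-2X/6-31G(d)//B3LYP-D3(BJ)/def2-SVP, in electronic energy in the gas phase, raises the barrier, counted from the reactant at its lowest located minimum, by 6.3 kcal/mol.

The second single point yields a barrier of 18.8 kcal/mol in electronic energy above the reactant at its lowest located minimum at PBE0-D3(BJ)/def2-TZVP//B3LYP-D3(BJ)/def2-SVP in the gas phase. For the two sides of the step it yields a reaction energy in electronic energy between the separate, relaxed molecules of the two sides at PBE0-D3(BJ)/def2-TZVP//B3LYP-D3(BJ)/def2-SVP in the gas phase that comes to -8.5 kcal/mol. Going from B3LYP-D3(BJ)/def2-SVP to PBE0-D3(BJ)/def2-TZVP//B3LYP-D3(BJ)/def2-SVP, in electronic energy in the gas phase, raises the barrier, counted from the reactant at its lowest located minimum, by 4.4 kcal/mol.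

The third single point assigns the step a barrier of 21.6 kcal/mol in electronic energy above the reactant at its lowest located minimum at ωB97X-D/def2-TZVP//B3LYP-D3(BJ)/def2-SVP in the gas phase. The two sides are separated by a reaction energy in electronic energy between the separate, relaxed molecules of the two sides at ωB97X-D/def2-TZVP//B3LYP-D3(BJ)/def2-SVP in the gas phase that comes to -8.2 kcal/mol. Going from B3LYP-D3(BJ)/def2-SVP to ωB97X-D/def2-TZVP//B3LYP-D3(BJ)/def2-SVP, in electronic energy in the gas phase, raises the barrier, counted from the reactant at its lowest located minimum, by 7.3 kcal/mol.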